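In `C[n:6]1[n:7][c:4](-c2ccc(Br)cc2)[o:2][c:9]1=O>>C[N-:6][N+:7]#[C:4]c1ccc(Br)cc1.O=[C:9]=[O:2]` the bonds C4-O2 and N6-C9 break and no bond forms between atoms that were apart, the ring opens at two places, and the molecule comes apart into two fragments. The reactant is a neutral five-membered ring that holds two nitrogen atoms, one oxygen atom and two carbon atoms. N6 carries a methyl group and is bonded to N7 and C9. C9 is a carbonyl carbon: it carries an exocyclic oxygen, and its other ring neighbour is O2. C4 is bonded to O2 and N7 and carries a bromophenyl group, with the bromine para to the bond that joins this aryl ring to C4. N7 carries no substituent. One fragment holds C9, O2 and the exocyclic oxygen; it is carbon dioxide, in which C9-O2 rises to a double bond. In the other fragment the ring is gone: C4 and N7 are joined by a triple bond, N7 bears a formal positive charge and N6 a formal negative charge.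

For this reaction's class there is a card (the numbers of one class's reactions, counted together), made from 47 reactions that we computed ourselves; as drawn, each is a loss of carbon dioxide from a 1,3,4-oxadiazol-2(3H)-one to a nitrile imine; without exception they start from a 3-methyl-1,3,4-oxadiazol-2-one with an aryl or hetaryl group at position 5, a 3-ethyl-1,3,4-oxadiazol-2-one with an aryl or hetaryl group at position 5, or a 5-methyl-1,3,4-oxadiazol-2-one with an aryl or hetaryl group on nitrogen 3. The setting: electronic energy, ωB97M-V/def2-TZVP//B3LYP-D3(BJ)/def2-SVP, the gas phase; a barrier is measured from the minimum at the reactant end of the path. The barriers on the card centre on a median of 60.2 kcal/mol and, for eight of ten, stay between 58.5 kcal/mol and 62.3 kcal/mol. Estimating each member by the median of all the others gives a mean absolute error of 1.3 kcal/mol, and 79% of the members come out within two kcal/mol. Estimated from the other members alone, this reaction's barrier is 60.1 kcal/mol. 61.4 kcal/mol is the barrier from this reaction's own calculation. This barrier lies inside the span in which eight of ten of the card's barriers lie. Estimate and calculation lie 1.3 kcal/mol apart, the estimate too low; on the mean the card errs by 1.3 kcal/mol, so this miss is about as large. At the saddle point, C4-O2 spans 2.28 Å to 2.48 Å over the card's middle eight tenths, is estimated at 2.46 Å and calculated at 2.47 Å; N6-C9 spans 1.66 Å to 1.77 Å over the card's middle eight tenths, is estimated at 1.68 Å and calculated at 1.67 Å.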